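The bonds to be made and broken can be read off `F[C@H:8]1[CH:4]=[CH:2][O:9]1>>F/[CH:8]=[CH:4]\[CH:2]=[O:9]`: O9-C8 breaks, and no two atoms that stand apart in the reactant become bonded. The reactant `F[C@H:8]1[CH:4]=[CH:2][O:9]1` is a ring of four atoms, C8, C4, C2 and O9. C8 is the saturated ring carbon: it carries the fluorine and a hydrogen, it is bonded to C4 and O9, and it is a stereocentre as drawn. C4 and C2 each carry one hydrogen and are joined by the one double bond of the ring, and O9 bridges C2 and C8. The product `[O:9]=[CH:2]/[CH:4]=[CH:8]\F` has no ring: its heavy atoms form an open chain that runs from the fluorine through C8, C4 and C2 to O9. Its C2 is an aldehyde carbon, and its C8 is a doubly bonded carbon with the fluorine and one hydrogen, so the stereocentre of the reactant is gone. As drawn, the fluorine and C2 stand on the same side of the double bond between C8 and C4.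

The cut at O9-C8 is one of four changes that the drawings demand. O9-C2 rises to a double bond, which gives the carbonyl group at the end of the chain. C4-C8 rises to a double bond, and C2-C4 drops to a single bond. Counting the electron pairs that bind these four atoms gives five on either side of the arrow, and neither structure carries a formal charge. What the drawings ask for, then, is a redistribution of pairs around the ring. How high is the saddle point between these two structures?

Energies are electronic, at B3LYP-D3(BJ)/def2-SVP; the barrier is counted from the minimum at the reactant end of the path; each number in a solvent rests on single points at the gas-phase geometries and is set against the gas phase; 0.5 kcal/mol or less counts as about the same. The calculation finds a barrier of 29.7 kcal/mol in the gas phase. Across the step C8 keeps its fluorine and its hydrogen, and C2 and C4 keep their hydrogens. The conductor-like model lowers the barrier by 1.3 kcal/mol in acetonitrile and lowers it by 0.7 kcal/mol in toluene. SMD lowers the barrier by 0.8 kcal/mol in acetonitrile and lowers it by 0.2 kcal/mol in toluene: the second counts as about the same as in the gas phase. Which of the two continuum models is used, the conductor-like one or SMD, moves the barrier by no more than 0.5 kcal/mol for either solvent. Charges are IAO charges. The labelled atoms are C8, C4, C2 and O9: at them O9-C8 breaks, O9-C2 and C4-C8 rise to double bonds, and C2-C4 drops to a single bond. The labelled atoms bear 0.22 e more charge, whatever its sign, at the transition state than at the reactant end of the path. Take 100 steps computed alike whose labelled atoms bear over 0.10 e more charge, signs aside, at the transition state: acetonitrile in the conductor-like model lowers the barrier in 64 of them, leaves it about the same in 20 and raises it in 16; this step is among the 64 with the lower barrier; in SMD acetonitrile lowers this step's barrier.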